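How high is the barrier for `c1cncc([C:7]2=[CH:6][C@H:1]3O[C@@H:2]2[CH:9]=[CH:8]3)c1>>[CH:8]#[CH:9].c1cncc(-[c:7]2[cH:2]o[cH:1][cH:6]2)c1`, and how much does that number depend on the level of theory?

Let us begin with the bonds, reading the labels off the drawing. C2-C9 and C1-C8 break, and these are the two bonds that tie the bridge of C8 and C9 to the rest of the bicycle. No new bond between two separate atoms forms anywhere in this step. The remaining changes are changes of order. C2-C7 rises to a double bond, C6-C1 rises to a double bond, and C7-C6 drops to a single bond. C8 and C9 leave as `[CH:8]#[CH:9]`, and C8-C9 ends as its triple bond. What remains is a five-membered ring of C1, C6, C7, C2 and the oxygen, with the pyridine ring still on C7, which is `c1cncc(-c2ccoc2)c1`. The step drawn here, read from left to right, is a retro-Diels-Alder loss of an alkyne from a 7-oxanorbornadiene to a furan.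

The saddle point of this step and the minima on both sides were optimised at B3LYP-D3(BJ)/def2-SVP, and each other level below is a single point on those geometries. So two questions stand open. How high is the saddle point above `C1=C[C@H]2O[C@@H]1C=C2c1cccnc1`, and how far apart do the two sides lie? What follows is electronic energy at B3LYP-D3(BJ)/def2-SVP in the gas phase wherever nothing else is named, with each barrier counted from the reactant at its lowest located minimum.

For the saddle point, the calculation arrives at a barrier of 37.0 kcal/mol in electronic energy above the reactant at its lowest located minimum at B3LYP-D3(BJ)/def2-SVP in the gas phase. Between the two sides stands a reaction energy of 15.2 kcal/mol in electronic energy between the separate, relaxed molecules of the two sides at B3LYP-D3(BJ)/def2-SVP in the gas phase.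

The next level keeps the same basis set and leaves the dispersion term out. The saddle point there carries a barrier of 37.3 kcal/mol in electronic energy above the reactant at its lowest located minimum at B3LYP/def2-SVP//B3LYP-D3(BJ)/def2-SVP in the gas phase. The two sides stand at a reaction energy of 9.6 kcal/mol in electronic energy between the separate, relaxed molecules of the two sides at B3LYP/def2-SVP//B3LYP-D3(BJ)/def2-SVP in the gas phase. At B3LYP-D3(BJ)/def2-SVP, in electronic energy, the D3(BJ) dispersion term moves the barrier, counted from the reactant at its lowest located minimum, by 0.3 kcal/mol, which counts as about the same.

Now the basis set changes. The step now has a barrier of 39.4 kcal/mol in electronic energy above the reactant at its lowest located minimum at B3LYP/6-31G(d)//B3LYP-D3(BJ)/def2-SVP in the gas phase. Its two sides are separated by a reaction energy of 13.0 kcal/mol in electronic energy between the separate, relaxed molecules of the two sides at B3LYP/6-31G(d)//B3LYP-D3(BJ)/def2-SVP in the gas phase. In electronic energy in the gas phase, the change from B3LYP-D3(BJ)/def2-SVP to B3LYP/6-31G(d)//B3LYP-D3(BJ)/def2-SVP raises the barrier, counted from the reactant at its lowest located minimum, by 2.3 kcal/mol.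

That basis set stays while another functional comes in. The saddle point carries a barrier of 41.3 kcal/mol in electronic energy above the reactant at its lowest located minimum at M06-2X/6-31G(d)//B3LYP-D3(BJ)/def2-SVP in the gas phase. For the two sides the calculation has a reaction energy of 18.5 kcal/mol in electronic energy between the separate, relaxed molecules of the two sides at M06-2X/6-31G(d)//B3LYP-D3(BJ)/def2-SVP in the gas phase. In electronic energy in the gas phase, the change from B3LYP-D3(BJ)/def2-SVP to M06-2X/6-31G(d)//B3LYP-D3(BJ)/def2-SVP raises the barrier, counted from the reactant at its lowest located minimum, by 4.2 kcal/mol.

The final level uses the basis set of the geometry's own level. Here the step has a barrier of 43.6 kcal/mol in electronic energy above the reactant at its lowest located minimum at ωB97X-D/def2-SVP//B3LYP-D3(BJ)/def2-SVP in the gas phase. The two sides stand at a reaction energy of 19.2 kcal/mol in electronic energy between the separate, relaxed molecules of the two sides at ωB97X-D/def2-SVP//B3LYP-D3(BJ)/def2-SVP in the gas phase. In electronic energy in the gas phase, the change from B3LYP-D3(BJ)/def2-SVP to ωB97X-D/def2-SVP//B3LYP-D3(BJ)/def2-SVP raises the barrier, counted from the reactant at its lowest located minimum, by 6.6 kcal/mol.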